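Both reactions start from one partner, `[S-:7][N+:9]#[C:8]c1ccccc1`, in which the linear chain of C8, N9 and S7 carries a phenyl ring on C8. This partner meets a terminal alkene that bears a ring on its inner carbon. For the pentafluorophenyl member the alkene is `C=Cc1c(F)c(F)c(F)c(F)c1F`, and the reaction as drawn is `c1ccc([C:8]#[N+:9][S-:7])cc1.Fc1c(F)c(F)c([CH:2]=[CH2:5])c(F)c1F>>Fc1c(F)c(F)c([C@@H:2]2[C:8](c3ccccc3)=[N:9][S:7][CH2:5]2)c(F)c1F`. For the cyclopropyl member the alkene is `C=CC1CC1`, and the reaction as drawn is `c1ccc([C:8]#[N+:9][S-:7])cc1.C1CC1[CH:2]=[CH2:5]>>c1ccc([C:8]2=[N:9][S:7][CH2:5][C@H:2]2C2CC2)cc1`. One group is a benzene ring with fluorine on all five free positions; the other is a carbocycle of three atoms. Each is joined to the alkene through a ring carbon.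

The varied group stands on C2, an atom that gains a bond. C8-C2 forms there. C5, the neighbour of C2, bears only hydrogens, and S7-C5 forms at this methylene end. C2-C5 drops to a single bond, C8-N9 drops from a triple to a double bond, and a ring closes through C2, C8, N9, S7 and C5. What does exchanging the group do to the barrier? And where does the exchange show at the transition state: at the carbon that carries the group, at the methylene end, or in the partner?

Unless the sentence names something else, read every energy as electronic energy at ωB97M-V/def2-TZVP on geometries from B3LYP-D3(BJ)/def2-SVP in the gas phase and every barrier as measured from the separated molecules. In the calculation, from the cyclopropyl member to the pentafluorophenyl member the barrier in electronic energy above the separated molecules at ωB97M-V/def2-TZVP//B3LYP-D3(BJ)/def2-SVP in the gas phase goes down by 6.3 kcal/mol, from 10.8 kcal/mol to 4.5 kcal/mol. A second pair of numbers stands beside this one: the barrier in electronic energy above the separated molecules at B3LYP-D3(BJ)/def2-SVP in the gas phase for the cyclopropyl member, 7.0 kcal/mol, is higher than that for the pentafluorophenyl member, 1.0 kcal/mol.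

Now the two transition states. Bond orders are Wiberg bond orders in the IAO basis and charges are IAO charges, at B3LYP-D3(BJ)/def2-SVP. The transition state is early in both members. The exchanged group stands on C2, and the bond to ask about at this point is C8-C2. Across the pair, the two members are about the same in the C8-C2 distance, the charge on C8 and the charge on C5, all at the transition state.

What of S7-C5, the bond at the methylene end? In the optimised structures, S7-C5 at the transition state of the cyclopropyl member, 2.67 Å, is longer than that bond at the transition state of the pentafluorophenyl member, 2.50 Å. How evenly do the two new bonds change in the cyclopropyl member? There, C8-C2 and S7-C5 are about equally far along at the transition state of the cyclopropyl member. Where does the step end? Computed for the two products, the reaction energy in electronic energy between the separate, relaxed molecules of the two sides at ωB97M-V/def2-TZVP//B3LYP-D3(BJ)/def2-SVP in the gas phase for the cyclopropyl member, -50.6 kcal/mol, and that for the pentafluorophenyl member, -50.4 kcal/mol, are about the same.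

The charges remain. At C2, the atom bearing the group, the charge on C2 at the transition state of the cyclopropyl member, -0.15 e, is more positive than that at the transition state of the pentafluorophenyl member, -0.19 e. At the sulfur end of the partner, the charge on S7 at the transition state of the cyclopropyl member, 0.04 e, is more negative than that at the transition state of the pentafluorophenyl member, 0.09 e.

Does the charge on S7 go along with the barrier here?

In this pair the lower barrier in electronic energy above the separated molecules at ωB97M-V/def2-TZVP//B3LYP-D3(BJ)/def2-SVP in the gas phase goes with the more positive charge on S7 at the transition state.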